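In `CC[C:7](=[O:2])[O:5][CH2:3][NH2:8]` an ethyl group sits on the carbonyl carbon C7, which carries the doubly bonded oxygen O2 and the singly bonded ester oxygen O5. O5 is joined to the methylene carbon C3, and C3 bears the amino nitrogen N8 with the hydrogen H8. The products are the imine `[CH2:3]=[NH:8]` and the carboxylic acid `CC[C:7](=[O:5])[OH:2]`. Reading one side against the other gives the list of changes. O2-H8 forms. N8-H8 breaks, and C3-O5 breaks. C3-N8 rises to a double bond, C7-O5 rises to a double bond, and C7-O2 drops to a single bond. The atoms H8, N8, C3, O5, C7 and O2 make up a ring of six atoms at the transition state.

The forecaster reasoned that the lone pair on nitrogen would push electron density toward the bond between the methylene carbon and the ester oxygen, so that this bond should stretch first. It reasoned that positive charge would then gather on the carbon and nitrogen end while the carboxylate part would turn anionic. The forecaster thought that the hydrogen on nitrogen would thereby become acidic and the carbonyl oxygen basic, so that the proton should cross afterwards. All of this was expected to happen in one kinetic event, with no intermediate. The forecaster argued that cyclic ester eliminations should be demanding, but that the nitrogen lone pair would weaken the breaking bond and so should bring the barrier to a middling value. The transition state was expected to lie about midway along the bond changes.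

Two conventions are needed to follow the path: what follows is electronic energy at B3LYP-D3(BJ)/def2-SVP in the gas phase wherever nothing else is named, with each barrier counted from the minimum at the reactant end of the path, and bond orders are Wiberg bond orders in the IAO basis.

What to look at near the reactant end is the distance from H8 to the carbonyl oxygen and the state of the ester linkage at C3: 2% into the stretch of the path in which the bonds change, the electronic energy at B3LYP-D3(BJ)/def2-SVP in the gas phase stands at 5.6 kcal/mol above the minimum at the reactant end of the path; O2-H8 is 2.01 Å long (bond order 0.04), N8-H8 is 1.01 Å long (0.87), C3-O5 is 1.55 Å long (0.78).

From there the quantities to watch are the position of H8 between N8 and O2 and the separation of C3 from O5. Where does the top of the path lie? In the calculation, the transition state lies at 72% of the stretch of the path in which the bonds change. The ring at that place looks as follows: 72% into the stretch of the path in which the bonds change, the electronic energy at B3LYP-D3(BJ)/def2-SVP in the gas phase stands at 25.3 kcal/mol above the minimum at the reactant end of the path; O2-H8 is 1.31 Å long (bond order 0.34), N8-H8 is 1.20 Å long (0.54), C3-O5 is 2.16 Å long (0.24).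

How far have the three bonds come there, relative to each other? At the transition state, C3-O5 is further along than O2-H8, and N8-H8 and O2-H8 are about equally far along at the transition state. On the sequence along the whole path, the blind forecast that C3-O5 would change before O2-H8 along the path has the numbers leaning for it: they put C3-O5 ahead, though not by enough on every measure for a firm call. The forecast that the path would run in one stage holds: the path has a single stage. As for the place of the saddle point, the forecast that the transition state would be central holds: judged by how far the bond changes have come, the transition state is central.

How high is the climb? The path's own top corresponds to a barrier in electronic energy above the minimum at the reactant end of the path at B3LYP-D3(BJ)/def2-SVP in the gas phase that comes to 25.3 kcal/mol. A single-point energy on the same geometries yields a barrier in electronic energy above the minimum at the reactant end of the path at ωB97M-V/def2-TZVP//B3LYP-D3(BJ)/def2-SVP in the gas phase that comes to 29.8 kcal/mol. Regarding the height, the blind forecast of 35.0 kcal/mol for the barrier in electronic energy above the minimum at the reactant end of the path at B3LYP-D3(BJ)/def2-SVP in the gas phase came out 9.7 kcal/mol too high.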